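In the phenyl member, `[Cl:2][C:4][Cl:3].CC(C)(c1ccccc1)[C:7]#[CH:5]>>CC(C)(c1ccccc1)[C:7]1=[CH:5][C@:4]1([Cl:2])[Cl:3]`, the carbene carbon C4 carries two chlorine atoms and nothing else. The alkyne end C5 carries one hydrogen. The other alkyne carbon, C7, is bonded to a quaternary carbon that bears two methyl groups and a phenyl group. In the trifluoromethyl member the alkyne is `C#CC(C)(C)C(F)(F)F`, with a trifluoromethyl group in place of the phenyl group. The carbene `Cl[C]Cl` is the same in both.

What has to happen? Two bonds form, C4-C5 and C4-C7. The drawn product has a three-membered ring with a double bond in it.

Where does the change sit? Neither group stands on an atom that gains a bond. Each stands on the quaternary carbon next to C7, one atom removed from the reacting carbon.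

What would one expect from that change? The forecaster pictured dichlorocarbene as an electrophile that uses its empty p orbital on the filled pi orbital of the alkyne. It reasoned that the trifluoromethyl group would pull density out of the triple bond and weaken this interaction. The phenyl group was thought to leave the alkyne more nucleophilic. The forecaster concluded that the phenyl member would have the lower barrier. The forecaster assumed that the saturated carbon between group and alkyne would temper the gap, and it guessed a figure for it.

The level is ωB97M-V/def2-TZVP//B3LYP-D3(BJ)/def2-SVP in the gas phase and the energies are given in electronic energy, unless something else is named; a barrier is counted from the separated molecules. On the ranking of the two members, the blind forecast that the phenyl member would have the lower barrier holds: the barrier in electronic energy above the separated molecules at ωB97M-V/def2-TZVP//B3LYP-D3(BJ)/def2-SVP in the gas phase for the phenyl member, 1.8 kcal/mol, is lower than that for the trifluoromethyl member, 3.1 kcal/mol. The blind forecast of 1.5 kcal/mol for the gap by which the phenyl member would lie below the other, both barriers taken in electronic energy above the separated molecules at ωB97M-V/def2-TZVP//B3LYP-D3(BJ)/def2-SVP in the gas phase, came out 0.2 kcal/mol too large, which counts as a hit. Member against member, the barrier in electronic energy above the separated molecules at ωB97M-V/def2-TZVP//B3LYP-D3(BJ)/def2-SVP in the gas phase of the phenyl member lies 1.3 kcal/mol below that of the trifluoromethyl member.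

What do the two transition states look like? The group stands next to C7. The bonds to ask about are C4-C7 and then C4-C5. By bond order is meant the Wiberg bond order in the IAO basis, at B3LYP-D3(BJ)/def2-SVP. The two members are about the same in the mean share of their change in bond order that the two forming bonds have made, the share of its change in bond order that C4-C5 has made, the share of its change in bond order that C4-C7 has made and the synchronicity, all at the transition state.

And where on the path does that point lie? The transition state is early in both members.

Where does the step end? The trifluoromethyl member ends in `CC(C)(C1=CC1(Cl)Cl)C(F)(F)F` and the phenyl member in `CC(C)(C1=CC1(Cl)Cl)c1ccccc1`. The reaction energy in electronic energy between the separate, relaxed molecules of the two sides at ωB97M-V/def2-TZVP//B3LYP-D3(BJ)/def2-SVP in the gas phase for the trifluoromethyl member, -68.4 kcal/mol, and that for the phenyl member, -68.5 kcal/mol, are about the same.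

What does the method of the geometries give for the same two saddle points? In that calculation, the barrier in electronic energy above the separated molecules at B3LYP-D3(BJ)/def2-SVP in the gas phase for the trifluoromethyl member, -1.9 kcal/mol, is higher than that for the phenyl member, -3.4 kcal/mol.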